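`C1C[N+:4]([O-:5])=[CH:6]C1.C1COC(C[C:1]#[CH:9])O1`

Start with five atoms, class: C6, N4, O5, C9 and C1. These are the ring of five atoms in which the bonds change at the transition state. Here is the reaction as drawn: `C1C[N+:4]([O-:5])=[CH:6]C1.C1COC(C[C:1]#[CH:9])O1>>C1C[N:4]2[O:5][CH:9]=[C:1](CC3OCCO3)[C@@H:6]2C1`. The step drawn here, read from left to right, is a 1,3-dipolar cycloaddition of a nitrone to an alkyne.

On the left you have a ring holding N4, which carries the formal positive charge. O5 hangs on N4 and carries the formal negative charge, and C6 is double-bonded to N4 and bears one hydrogen. In the partner, C1 and C9 share a triple bond. C9 bears one hydrogen, and C1 bears the methylene group that leads to a ring with two oxygen atoms.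

Read the right side and you see which bonds change. Two bonds form, C6-C1 and O5-C9. C6-N4 drops to a single bond. C1-C9 is drawn double on the right, and C1 still bears its methylene group. The new ring holds N4, O5, C9, C1 and C6, and it shares C6-N4 with the old ring.

Before you walk the path, one convention: what follows is electronic energy at B3LYP-D3(BJ)/def2-SVP in the gas phase, with each barrier counted from the complex of the two partners, wherever nothing else is named. As for the bonds, the bond orders are of Wiberg's kind, in the IAO basis and the charges are IAO charges.

Now walk from the reactant end, keeping your eye on C6-C1 and O5-C9. Where does the transition state lie? 42% of the stretch of the path in which the bonds change lies before the transition state. Look at C6 and C1 there, and at O5 and C9: 42% into the stretch of the path in which the bonds change, the electronic energy at B3LYP-D3(BJ)/def2-SVP in the gas phase stands at 17.5 kcal/mol above the complex of the two partners; C6-C1 is 2.24 Å long (bond order 0.32), O5-C9 is 2.03 Å long (0.35).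

How high is the barrier? The calculation gives a 17.5 kcal/mol barrier in electronic energy above the complex of the two partners at B3LYP-D3(BJ)/def2-SVP in the gas phase. Beside it stands a 20.6 kcal/mol barrier in electronic energy above the complex of the two partners at ωB97M-V/def2-TZVP//B3LYP-D3(BJ)/def2-SVP in the gas phase.

How far have the two forming bonds come at the transition state? At the transition state the two forming bonds stand, on average, at 32% of their change in bond order; under 40% counts as early and over 60% as late, so it is early; the per cent of the stretch measures something else, the place on the way. Which of the two has come further? At the transition state, C6-C1 and O5-C9 are about equally far along. And do they change together, or one after the other? Along the path C6-C1 and O5-C9 change together. The path runs in one stage.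

Go on along the path and look at C6-C1 and O5-C9 again: 96% into the stretch of the path in which the bonds change, the electronic energy at B3LYP-D3(BJ)/def2-SVP in the gas phase stands at 26.8 kcal/mol below the complex of the two partners; C6-C1 is 1.64 Å long (bond order 0.92), O5-C9 is 1.46 Å long (0.99). From the point at 96% of that stretch the energy has 10.9 kcal/mol yet to fall to the minimum at the product end of the path. The step comes with a reaction energy that comes to -37.7 kcal/mol in electronic energy between the minima at the two ends of the path at B3LYP-D3(BJ)/def2-SVP in the gas phase.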